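`CC(=O)[C:2]#[N+:7][O-:8].FC(F)(F)[CH:1]=[CH2:9]`

The ring of reacting atoms at the transition state has five members, C2, N7, O8, C9 and C1, and the step it belongs to is `CC(=O)[C:2]#[N+:7][O-:8].FC(F)(F)[CH:1]=[CH2:9]>>CC(=O)[C:2]1=[N:7][O:8][CH2:9][C@H:1]1C(F)(F)F`. Plain structures, for when I come back to this: one reactant is `CC(=O)C#[N+][O-]`, the other is `C=CC(F)(F)F`, and the product is `CC(=O)C1=NOC[C@H]1C(F)(F)F`.

Start with the nitrile oxide. An acetyl group stands on C2, and C2 is triply bonded to N7. N7 carries a formal plus charge, O8 carries a formal minus charge, and O8 is singly bonded to N7. That makes a three-atom unit with C2 and O8 as its ends, and those two ends are the atoms that take on new partners.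

Now the alkene. C1 holds the trifluoromethyl group and one hydrogen, C9 is the methylene end, and a double bond joins the two. Three atoms from one reactant and two from the other make up the count of five.

Which end goes to which? The drawn product answers that. C2-C1 forms, and O8-C9 forms. C2-N7 drops to a double bond, and C1-C9 drops to a single bond. Reading around the product gives C2, N7, O8, C9, C1 and then C2 again, a five-membered ring as drawn. The trifluoromethyl group ends up on the ring carbon next to C2, and the methylene carbon is bonded to O8. The acetyl group stays on C2, and no bond inside either substituent changes. C1 is a stereocentre in the product, with its configuration given in the drawing. The formal charges on N7 and O8 are gone from the product.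

How high is the barrier to closing this ring?

No structure was relaxed in a solvent: each number there rests on single points at the gas-phase geometries and is set against the gas phase; energies are electronic, at B3LYP-D3(BJ)/def2-SVP, the barrier counted from the complex of the two partners; 0.5 kcal/mol or less counts as about the same.

The calculation finds a barrier of 13.7 kcal/mol in the gas phase.

For acetonitrile, the conductor-like model lowers the barrier by 0.6 kcal/mol; SMD lowers it by 0.7 kcal/mol.

For toluene, the conductor-like model lowers the barrier by 0.3 kcal/mol; SMD leaves it unchanged to the tenth of a kcal/mol: both count as about the same as in the gas phase.

Acetonitrile and toluene leave the barrier about where the other does, 0.3 kcal/mol apart, both in the conductor-like model.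

By charge is meant the IAO charge.

The labelled atoms are the five ring atoms of the product as drawn, C1, C2, N7, O8 and C9: at them C2-C1 and O8-C9 form, C2-N7 drops to a double bond, C1-C9 drops to a single bond, and N7-O8 is drawn single on both sides.

Signs aside, the labelled atoms bear 0.20 e less charge at the transition state than at the reactant end of the path.

In every 100 steps computed alike whose labelled atoms bear over 0.10 e less charge, signs aside, at the transition state, acetonitrile in the conductor-like model lowers the barrier in 31, raises it in 31 and leaves it about the same in 38: this step belongs to the 31 with the lower barrier; in SMD acetonitrile lowers this step's barrier.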